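`CC[C:9]1=[CH:3][O:5][C:4]1(C)C>>CC[C:9]([CH:3]=[O:5])=[C:4](C)C`

`C[C:4]1(C)[O:5][CH:3]=[C:9]1C(=O)C(F)(F)F>>C[C:4](C)=[C:9](C(=O)C(F)(F)F)[CH:3]=[O:5]`

Read from left to right, both reactions drawn here are of one class: each is a four-electron ring opening of a 2H-oxete.

Both start from one core: a four-membered ring of O5, C3, C9 and C4. O5 bridges C3 and C4, C3 carries one hydrogen and is double-bonded to C9, and C4 carries two methyl groups. The reacting part is shared as well: O5-C4 breaks and the ring opens. Nothing new gets joined; no atoms that start apart end up bonded. In the same step, C3-C9 drops to a single bond, C9-C4 rises to a double bond, and O5-C3 rises to a double bond.

The one changed group sits on C9, directly on the ring. In the ethyl member it is an ethyl group, joined through its methylene carbon; in the trifluoroacetyl member it is a carbonyl carbon bearing a trifluoromethyl group. Where that puts it: C9 keeps its three neighbours, both its ring bonds change order, and it is next to C4, one end of the bond that breaks.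

Each product is an open chain: C3 is now an aldehyde carbon with O5 as its oxygen, and C4, still with its two methyl groups, is double-bonded to C9. The ethyl member gives an unsaturated aldehyde with the ethyl group on C9; the trifluoroacetyl member gives one with C9 bearing both the aldehyde carbon and the ketone carbonyl.

No structure is optimised anew for the other kind of energy: geometries and harmonic frequencies are those of B3LYP-D3(BJ)/def2-SVP; two barriers that lie 1.0 kcal/mol or less apart count as too close to call; the level B3LYP-D3(BJ)/def2-SVP and the gas phase apply to every barrier here; both members' barriers are counted from the reactant at its lowest located minimum; a zero-point-corrected energy holds the electronic energy and the zero-point energy of the harmonic vibrations. In electronic energy, the ethyl member has a barrier of 26.1 kcal/mol and the trifluoroacetyl member one of 18.9 kcal/mol, a gap of 7.2 kcal/mol with the trifluoroacetyl member as the lower. In the zero-point-corrected energy the calculation gives 24.1 kcal/mol for the ethyl member and 17.1 kcal/mol for the trifluoroacetyl member; between the two lies a gap of 7.0 kcal/mol, the trifluoroacetyl member being the lower. From electronic energy to the zero-point-corrected energy the ethyl member's barrier moves by -2.0 kcal/mol and the trifluoroacetyl member's by -1.8 kcal/mol; the gap, the trifluoroacetyl member's barrier less the ethyl member's, goes from -7.2 kcal/mol to -7.0 kcal/mol: a move of 0.2 kcal/mol. Over 368 counted pairs, made of 264 reactions of this class, a gap moves by 0.1 kcal/mol in the median where a barrier moves by 1.8 kcal/mol (sizes alone), and by 0.3 kcal/mol or less in eight pairs of ten; 296 of the pairs have a gap that is called in electronic energy: in the zero-point-corrected energy the order is kept in 291 of these, turned round in none and too close to call in 5; this pair is among those counted. With a further pair of the class in view, the gap in electronic energy carries over to the zero-point-corrected energy as it is, within 0.3 kcal/mol in eight cases of ten; a single barrier is another matter: its median move, 1.8 kcal/mol, is at least twice the gap's, 0.1 kcal/mol; how true the harmonic treatment is lies outside these numbers. The gap of this pair moves by 0.2 kcal/mol, which lies within the 0.3 kcal/mol that covers eight cases of ten; the pair's order holds: the trifluoroacetyl member has the lower barrier in electronic energy and in the zero-point-corrected energy.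

How often such an estimate holds was counted on some computed cases of the class; for further cases it may hold less often.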